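The labelled reaction `C1CC([CH2:2][CH2:1][O:4][CH:8]=[O:7])C1>>[OH:7][CH:8]=[O:4].C1CC([CH:2]=[CH2:1])C1` starts from `O=COCCC1CCC1`, where a formate ester group and a cyclobutane ring stand at the two ends of a two-carbon chain.

The step drawn here, read from left to right, is an ester pyrolysis (syn elimination of an acid from a carboxylic or carbonic ester).

What does each reacting atom carry in the reactant? C1 is a methylene carbon bonded to the ester oxygen O4. C2 is the neighbouring methylene carbon: it bears H2, a second hydrogen and a carbon of the cyclobutane ring. O4 links C1 to C8, the formyl carbon, which has a hydrogen of its own and a double bond to O7.

Which atoms take part, and which stand outside? The hydrogen in play is H2 on C2, and the atom that receives it is the carbonyl oxygen O7. At the saddle point the reacting atoms H2, C2, C1, O4, C8 and O7 form a ring of six atoms. The four carbons of the cyclobutane ring stand outside this set, and their bonds stay as drawn.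

Which bonds change? H2-O7 forms and H2-C2 breaks. C1-O4 breaks as well, which parts the chain from the ester oxygen. C2-C1 rises to a double bond. O4-C8 rises to a double bond, and C8-O7 drops to a single bond.

What comes out? Two molecules: formic acid, `[O:4]=[CH:8][OH:7]`, in which O7 now bears the former H2 and O4 is the carbonyl oxygen; and vinylcyclobutane, `[CH2:1]=[CH:2]C1CCC1`, in which C1 and C2 are the two alkene carbons and the cyclobutane ring stands on C2.

Both barriers count from the reactant at its lowest located minimum, at B3LYP-D3(BJ)/def2-SVP in the gas phase, with geometries and harmonic frequencies of that level; in this class one molecule passes through the saddle point.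

Vibrations keep half a quantum each even at absolute zero: the zero-point energy; its change on the way to the saddle point goes into the barrier.

A correction of -5.0 kcal/mol leads from 49.3 kcal/mol in electronic energy to 44.3 kcal/mol with zero-point energy.

208 reactions of the class are counted: their median correction is -4.7 kcal/mol, and four of five run from -5.1 kcal/mol to -4.2 kcal/mol.

Among these reactions a correction of -4.7 kcal/mol brought the electronic barrier to the one with zero-point energy, within a margin of 0.5 kcal/mol, in at least four cases in five.

For this reaction the median correction gives 44.6 kcal/mol, the computed barrier 44.3 kcal/mol: a gap of 0.3 kcal/mol, inside the margin.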